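In `C1C[CH2:3][O:7]CO1>>C1C[C-:3]=[O+:7]CO1.[H][H]`, the bond H3a-H3b has to be made, and the bonds C3-H3a and C3-H3b have to be broken. Its class: steps of two public data sets, computed anew, in which bonds between the same elements form, break and change their order in the same pattern. The reactant `C1COC[O:7][CH2:3]1` is a saturated six-membered ring of four carbon atoms and two oxygen atoms, with no substituent on any ring atom. A single methylene carbon links the two oxygen atoms on one side of the ring, and a chain of three methylene carbons links them on the other. C3 is the end of that chain bonded to O7, and its other ring bond goes to the middle carbon of the chain. Besides these two ring neighbours, C3 carries exactly two atoms, H3a and H3b, and these are the two hydrogens of the step. O7 carries no hydrogen; its two bonds go to C3 and to the methylene carbon between the oxygen atoms. The two hydrogens come from one and the same carbon. The second oxygen atom and the other three ring carbons carry no bond that changes. Three of the four named atoms, namely C3, H3a and H3b, form a ring at the saddle point, and the bond O7-C3 lies outside it. The products are dihydrogen, `[H][H]`, and the ring `[C-:3]1=[O+:7]COCC1`, still six-membered, in which O7-C3 is a double bond, C3 bears no hydrogen and a formal negative charge, and O7 bears a formal positive charge. Barriers from the minimum at the reactant end of the path, in electronic energy, in the gas phase, on geometries optimised at B3LYP-D3(BJ)/def2-SVP. At M06-2X/def2-TZVP this step's barrier is 95.4 kcal/mol, at ωB97M-V/def2-TZVP 93.0 kcal/mol: a move by -2.4 kcal/mol. The class's own record, 75 steps computed alike: a median move of -2.8 kcal/mol, eight of ten from -3.0 kcal/mol to -2.5 kcal/mol: this step lies over the upper end of that span. In eight of ten or more of these steps the class's median, added to the barrier at M06-2X/def2-TZVP, gave the barrier at ωB97M-V/def2-TZVP to within 0.3 kcal/mol: on a next step of the class computed alike allow for that much. On this step itself 95.4 kcal/mol with the median added gives 92.6 kcal/mol, 0.4 kcal/mol from the 93.0 kcal/mol at ωB97M-V/def2-TZVP: outside that allowance; without the median added the miss is 2.4 kcal/mol; this step is itself among the 75 steps counted.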